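Question: for the step `CC(C)(c1ccccc1)[C:3]#[CH:8].Cl[B:2](Cl)[Cl:7]>>CC(C)(c1ccccc1)/[C:3](=[CH:8]/[Cl:7])[B:2](Cl)Cl`, which bonds change, in what sequence, and how high is the barrier?

Answer: start from the structures. The inner alkyne carbon C3 carries a quaternary carbon with two methyl groups and a phenyl ring. The terminal alkyne carbon C8 carries one hydrogen. B2 carries three chlorine atoms, and Cl7 is one of them. As drawn, C3-B2 forms, C8-Cl7 forms and B2-Cl7 breaks, so boron ends on C3 and Cl7 ends on C8, with two chlorine atoms left on B2.

The step drawn here, read from left to right, is a haloboration of an alkyne, boron and the halogen adding to one side over four centres.

Bond orders are Wiberg bond orders in the IAO basis.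

From the structures one would expect the empty orbital on B2 to be the electrophile and to reach for the triple bond. The forecaster reasoned that electron density would then leave the triple bond and that B2-Cl7 would loosen. It expected Cl7 to swing over to C8. The forecaster argued that the group on C3 would raise the barrier with boron arriving at that carbon. It reasoned that the strong Lewis acid would still keep the step accessible. The sequence should start with C3-B2, and only after that should B2-Cl7 stretch and Cl7 pass to C8. The transition state should lie roughly midway, with C3-B2 well developed and the transfer of Cl7 under way. The forecaster expected a path in two stages.

Now follow the path from the reactant end. The level is B3LYP-D3(BJ)/def2-SVP in the gas phase and the energies are given in electronic energy, unless something else is named; a barrier is counted from the complex of the two partners.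

Where does the transition state lie? The transition state comes at 44% of the stretch of the path in which the bonds change. The bonds to read there are C3-B2, C8-Cl7 and B2-Cl7. 44% into the stretch of the path in which the bonds change, the electronic energy at B3LYP-D3(BJ)/def2-SVP in the gas phase stands at 21.6 kcal/mol above the complex of the two partners; C3-B2 is 1.72 Å long (bond order 0.64), C8-Cl7 is 2.46 Å long (0.23), B2-Cl7 is 1.93 Å long (0.81). C3-B2 is further along than C8-Cl7 at the transition state, and at the transition state, B2-Cl7 is less advanced than C3-B2. For the place of this saddle point, the blind forecast that the transition state would be central holds: judged by how far the bond changes have come at the transition state, 41% on average (under 40% early, over 60% late), the transition state is central; the per cent of the stretch says where it lies on the way, which is another measure.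

How high is the barrier? The climb comes out as a barrier in electronic energy above the complex of the two partners at ωB97M-V/def2-TZVP//B3LYP-D3(BJ)/def2-SVP in the gas phase that comes to 23.9 kcal/mol. Beside it stands a barrier in electronic energy above the complex of the two partners at B3LYP-D3(BJ)/def2-SVP in the gas phase that comes to 21.6 kcal/mol. The blind forecast of 20.0 kcal/mol for the barrier in electronic energy above the complex of the two partners at B3LYP-D3(BJ)/def2-SVP in the gas phase was 1.6 kcal/mol too low, which counts as a hit.

Do the bonds change together or one after the other? Along the path C3-B2 changes before C8-Cl7, and along the path C8-Cl7 and B2-Cl7 change together. C3-B2 is half changed at 33% of the stretch of the path in which the bonds change, C8-Cl7 is half changed at 57% of that stretch, and B2-Cl7 is half changed at 60% of that stretch. Concerning the sequence, the blind forecast that C3-B2 would change before B2-Cl7 along the path holds: along the path C3-B2 changes before B2-Cl7. The forecast that the path would run in two stages does not hold: along the path the bonds change in one stage.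

Then the eye goes to Cl7, with C8-Cl7 and B2-Cl7 as the bonds to read. 76% into the stretch of the path in which the bonds change, the electronic energy at B3LYP-D3(BJ)/def2-SVP in the gas phase stands at 7.8 kcal/mol above the complex of the two partners; C3-B2 is 1.57 Å long (bond order 0.90), C8-Cl7 is 1.92 Å long (0.87), B2-Cl7 is 2.24 Å long (0.38). At 76% of that stretch the path is not yet at its end: the energy there lies 19.8 kcal/mol above the minimum at the product end of the path. The calculation gives a -12.0 kcal/mol reaction energy in electronic energy between the minima at the two ends of the path at B3LYP-D3(BJ)/def2-SVP in the gas phase.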